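I start with what the forecaster could see. It had the structures, the bonds that change, the level, the medium and the question. It had no number from the calculation. So I read the drawing first. The step as drawn is `[CH:9]#[N+:8][O-:1].O=C1C=CC(=O)[CH:6]=[C:4]1Cl>>O=C1C=CC(=O)[C@@H:6]2[O:1][N:8]=[CH:9][C@:4]12Cl`. The step drawn here, read from left to right, is a 1,3-dipolar cycloaddition of a nitrile oxide to an alkene. Partner A is `[CH:9]#[N+:8][O-:1]`, which bears O1, N8 and C9, and partner B is `O=C1C=CC(=O)[C:4](Cl)=[CH:6]1`, which bears C4 and C6.

I take partner A from end to end. C9 carries one hydrogen and is triply bonded to N8, and N8 carries O1. The formal charges are plus on N8 and minus on O1. Partner B is a six-membered ring with two carbonyl groups. C4 and C6 are joined by a double bond in that ring. C4 carries the chlorine and C6 a hydrogen. Each of them stands next to a carbonyl carbon. Two bonds form: C9-C4 and O1-C6. C4-C6 drops to a single bond. C9-N8 drops to a double bond. The product holds a five-membered ring of O1, N8, C9, C4 and C6, fused to the six-membered ring. That much is settled by the drawing.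

Now the forecaster's reasoning. The forecaster judged the ring double bond to be strongly electron-poor. It reasoned that the two flanking carbonyl groups and the chlorine would cause that. It expected the barrier to sit below that of an unactivated alkene. The forecaster argued that the ring carbons would lose some conjugation as they pyramidalized. That loss should keep the barrier from falling dramatically. On the lengths, the forecaster expected the carbon end of the dipole to lead. It reasoned that C9 would have the largest frontier coefficient for bond formation, but that is mistaken here: the nitrile oxide's HOMO, which matters most with a strongly electron-poor alkene, is largest on the oxygen. The forecaster reasoned that the chlorine on C4 would stretch C9-C4 slightly. The forecaster concluded that O1-C6 would stay the longer of the two. It expected a strongly exothermic step. The forecaster concluded that such a step should have an early transition state with long forming bonds.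

I go to the saddle point and take the carbon-carbon contact. The optimised structure has C9-C4 measuring 2.09 Å at the transition state. The forecast of 2.20 Å for C9-C4 came out 0.11 Å too long, which counts as a hit. On the oxygen side the structure shows O1-C6 measuring 2.28 Å. The forecast of 2.45 Å for O1-C6 came out 0.17 Å too long. For scale, the finished bonds come to C9-C4 measuring 1.51 Å at the product end of the path and O1-C6 measuring 1.46 Å.

How far have the new bonds come? By bond order is meant the Wiberg bond order in the IAO basis, by charge the IAO charge, at B3LYP-D3(BJ)/def2-SVP. The two contacts carry a C9-C4 bond order of 0.36 at the transition state and an O1-C6 bond order of 0.25. The bonds already drawn in the partners stand at a C9-N8 bond order of 2.12, a C4-C6 bond order of 1.46 and an N8-O1 bond order of 1.43. C9-C4 has covered 36% of the way to its product bond order, and O1-C6 has covered 27% of the way to its product bond order. On average the two forming bonds stand at 32% of their change in bond order. The blind forecast that the transition state would be early holds: the saddle point is early.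

I check the path between its ends. Along the path the bonds change in one stage. Next I ask what happens to the charge. Partner A has given up 0.07 e of charge at the transition state, and partner B has taken up 0.07 e of charge at the transition state. O1 goes from -0.35 e on O1 at the reactant end of the path to -0.26 e on O1 at the transition state. C9 goes from -0.18 e on C9 at the reactant end of the path to -0.10 e on C9 at the transition state.

Now the energies. The level is ωB97M-V/def2-TZVP//B3LYP-D3(BJ)/def2-SVP in the gas phase, the energies are given in electronic energy and a barrier is counted from the separated molecules, unless something else is named. I begin with the frontier orbitals. The calculation places the HOMO of partner A at -7.5 eV at B3LYP-D3(BJ)/def2-SVP and the LUMO of partner B at -3.9 eV at B3LYP-D3(BJ)/def2-SVP. The gap from the HOMO of partner A to the LUMO of partner B at B3LYP-D3(BJ)/def2-SVP, 3.6 eV, is smaller than the gap from the HOMO of partner B to the LUMO of partner A at B3LYP-D3(BJ)/def2-SVP, 8.1 eV. Bending the two molecules into shape comes at a price. The electronic distortion energy of partner A at B3LYP-D3(BJ)/def2-SVP in the gas phase, 20.9 kcal/mol, is larger than that of partner B, 7.2 kcal/mol. Against that price stands an electronic interaction energy of -17.9 kcal/mol between the two distorted partners at the transition state at B3LYP-D3(BJ)/def2-SVP in the gas phase. The whole step comes with a reaction energy of -36.6 kcal/mol at ωB97M-V/def2-TZVP//B3LYP-D3(BJ)/def2-SVP in the gas phase, in electronic energy, between the separate, relaxed molecules of the two sides. One number remains, the climb itself. The barrier in electronic energy above the separated molecules in the gas phase, always with the saddle point and the minima on both sides as optimised at B3LYP-D3(BJ)/def2-SVP, comes to 10.3 kcal/mol at B3LYP-D3(BJ)/def2-SVP, 8.3 kcal/mol at B3LYP-D3(BJ)/6-31G(d), 13.1 kcal/mol at B3LYP-D3(BJ)/def2-TZVP, 17.8 kcal/mol at M06-2X/def2-TZVP and 14.5 kcal/mol at ωB97M-V/def2-TZVP. The blind forecast of 12.0 kcal/mol for the barrier in electronic energy above the separated molecules at ωB97M-V/def2-TZVP//B3LYP-D3(BJ)/def2-SVP in the gas phase came out 2.5 kcal/mol too low.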